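On seeing `O=CC1(C=O)CC1`, the forecaster thought of a fragmentation that would cost a great deal. The structures themselves say what has to happen. In the labelled reactant `O=C[C:3]1([CH:6]=[O:9])C[CH2:1]1` a three-membered ring carries two aldehyde groups on the same carbon, C3. One of these groups holds the carbon C6, its hydrogen H6 and its oxygen O9. The neighbouring ring carbon C1 carries H1. On the product side stand three molecules: carbon monoxide `[C-:6]#[O+:9]`, dihydrogen `[H][H]` and the unsaturated ring `O=C[C:3]1=[CH:1]C1`, which keeps the other aldehyde group on C3. Reading reactant against products, C1-H1 breaks, C6-H6 breaks and C3-C6 breaks, while H1-H6 forms. In the drawn structures C3-C1 rises to a double bond inside the ring.

The forecaster reasoned that a ring carbon with no helping group next to it would give up its hydrogen only at a high price. It reasoned further that three bonds would have to be paid for in a single transition state, and that the new bond between the hydrogens and the tightening carbon-oxygen bond would return energy only afterwards. The forecaster argued that a double bond inside a three-membered ring should make the product side costly, so the reaction as a whole was expected to climb in energy. The forecaster concluded that the transition state should therefore look like the products, that is, be late. The remaining aldehyde group was expected to help the new double bond somewhat, but the forecaster judged that this would leave the picture unchanged. From the late character the forecaster inferred that C1-H1 should be stretched beyond a normal bond. The forecaster pictured H1-H6 as close to complete, and it expected this distance to exceed that of the free molecule only slightly. For the barrier the forecaster thought of related fragmentations of aldehydes that expel carbon monoxide and dihydrogen, and it expected the small ring to add to their cost.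

The geometry of the saddle point comes first. Five of the six named atoms form a ring there, and a bond that changes lies outside it. The ring carbon starts with C1-H1 at 1.09 Å at the reactant end of the path, and the optimised saddle point has C1-H1 at 1.61 Å at the transition state. The forecast of 1.48 Å for C1-H1 is 0.13 Å shorter than the calculated value and counts as a hit. The new bond between the two hydrogens is the next distance to look at. In the calculation it appears as H1-H6 at 0.87 Å, against H1-H6 at 0.76 Å at the product end of the path. On this distance, the blind forecast of 0.94 Å for H1-H6 at the transition state is 0.07 Å longer than the calculated value and counts as a hit. The other two breaking bonds complete the set of lengths: the computed structure shows C6-H6 at 1.82 Å and C3-C6 at 2.15 Å.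

How far have the bonds come at this point? A convention is needed for that: the charges are IAO charges and the bond orders are of Wiberg's kind, in the IAO basis, at B3LYP-D3(BJ)/def2-SVP. Among the breaking bonds, C1-H1 stands at 71% of its change in bond order at the transition state, and C3-C6 stands at 70% of its change in bond order. For the aldehyde hydrogen, C6-H6 stands at 78% of its change in bond order; for the new bond, H1-H6 stands at 66% of its change in bond order. Over the whole set, the four forming and breaking bonds have made 71% of their change in bond order on average. The calculation also yields a synchronicity of 0.97 at the transition state, and along the path the bonds change in one stage. Where the saddle point lies between the two ends is now the question. The blind forecast that the transition state would be late holds: the transition state is late.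

The energies remain. Their convention is stated once: what follows is electronic energy at ωB97M-V/def2-TZVP on geometries from B3LYP-D3(BJ)/def2-SVP in the gas phase wherever nothing else is named, with each barrier counted from the minimum at the reactant end of the path. Between the two ends the calculation finds a reaction energy of 66.5 kcal/mol in electronic energy between the minima at the two ends of the path at ωB97M-V/def2-TZVP//B3LYP-D3(BJ)/def2-SVP in the gas phase. The climb to the saddle point comes out as a barrier in electronic energy above the minimum at the reactant end of the path at ωB97M-V/def2-TZVP//B3LYP-D3(BJ)/def2-SVP in the gas phase that comes to 96.4 kcal/mol. Set against this number, the blind forecast of 86.0 kcal/mol for the barrier in electronic energy above the minimum at the reactant end of the path at ωB97M-V/def2-TZVP//B3LYP-D3(BJ)/def2-SVP in the gas phase lies 10.4 kcal/mol under the calculated value.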